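Question: what does "the barrier" mean for the endo addition of the diene `[CH2:7]=[CH:5]/[CH:3]=[CH:4]\Cl` to `O=C1[CH:6]=[CH:2]C(=O)C(Cl)=C1`, and how does its value depend on the kind of energy quoted?

Read the structures as drawn. In the diene, C4 carries a chlorine and C7 is a plain methylene end; C3 and C5 lie between them. In the quinone, C2 and C6 each bear one hydrogen and each stands next to a carbonyl group, and the ring's own chlorine is bonded to a carbon of its other double bond. C7-C6 forms and C4-C2 forms. C5-C3 rises to a double bond. C7-C5 drops to a single bond, and so do C3-C4 and C6-C2. The reacting atoms form a ring of six atoms at the transition state, and the product is `O=C1C(Cl)=CC(=O)[C@@H]2CC=C[C@@H](Cl)[C@H]12`.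

From the structures alone, the forecaster reasoned that the two carbonyl groups make the quinone a willing partner for a diene. It thought that the chlorine on C4 would get in the way of the approaching quinone and would pull electron density out of the diene, so the barrier should lie somewhat above that of a plain diene. For the reaction energy, the forecaster argued that two new single bonds replace two pi bonds, so a strong release of energy was expected. It thought that the chlorine next to the new ring fusion would trim this release slightly.

For the energies that follow, the level is ωB97M-V/def2-TZVP//B3LYP-D3(BJ)/def2-SVP in the gas phase and the energies are given in electronic energy, unless something else is named; a barrier is counted from the separated molecules. For this saddle point the calculation gives a barrier of 18.4 kcal/mol in electronic energy above the separated molecules at ωB97M-V/def2-TZVP//B3LYP-D3(BJ)/def2-SVP in the gas phase. On the height of the climb: the blind forecast of 17.0 kcal/mol for the barrier in electronic energy above the separated molecules at ωB97M-V/def2-TZVP//B3LYP-D3(BJ)/def2-SVP in the gas phase came out 1.4 kcal/mol too low, which counts as a hit. The two sides are separated by a reaction energy in electronic energy between the separate, relaxed molecules of the two sides at ωB97M-V/def2-TZVP//B3LYP-D3(BJ)/def2-SVP in the gas phase that comes to -45.0 kcal/mol. The blind forecast of -33.0 kcal/mol for the reaction energy in electronic energy between the separate, relaxed molecules of the two sides at ωB97M-V/def2-TZVP//B3LYP-D3(BJ)/def2-SVP in the gas phase came out 12.0 kcal/mol too high.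

Now come the other kinds of energy. With the vibrations at rest included, going from electronic energy to electronic energy with zero-point energy at B3LYP-D3(BJ)/def2-SVP in the gas phase raises the barrier, counted from the separated molecules, by 1.7 kcal/mol. At the next stage, going from electronic energy to enthalpy at B3LYP-D3(BJ)/def2-SVP in the gas phase moves the barrier, counted from the separated molecules, by 0.9 kcal/mol, which counts as about the same. The free energy comes next: going from electronic energy to free energy (harmonic, 1 atm) at B3LYP-D3(BJ)/def2-SVP in the gas phase raises the barrier, counted from the separated molecules, by 15.6 kcal/mol, and the result is a barrier of 34.0 kcal/mol in free energy (harmonic, 1 atm) above the separated molecules at ωB97M-V/def2-TZVP//B3LYP-D3(BJ)/def2-SVP in the gas phase. The standard state of a free energy for dissolved species is a fixed concentration of each species in place of a fixed gas pressure. Quoted in that way, the same harmonic treatment leads to a barrier of 32.1 kcal/mol in free energy (harmonic, 1 M) above the separated molecules at ωB97M-V/def2-TZVP//B3LYP-D3(BJ)/def2-SVP in the gas phase. With the other treatment of the low modes, the saddle point has a barrier of 34.6 kcal/mol in free energy (low modes after Grimme, 1 atm) above the separated molecules at ωB97M-V/def2-TZVP//B3LYP-D3(BJ)/def2-SVP in the gas phase.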